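Groups on the reacting atoms first, straight off the drawing: `CC(=O)N(C)[C:1]1=[CH:8][C@H:5](C)[O:9][C:6](=O)[CH2:2]1>>CC(=O)N(C)[C:1](/[CH:8]=[CH:5]\C)=[CH2:2].O=[C:6]=[O:9]`.

As drawn, from left to right, this step is a retro-hetero-Diels-Alder loss of carbon dioxide from a 3,6-dihydro-2-pyranone to a diene.

The reactant is a six-membered ring of C1, C8, C5, O9, C6 and C2, with a ring double bond between C1 and C8. C1 carries an amide nitrogen, which bears a methyl group and an acetyl group. C8 has one hydrogen. C5 is a stereocentre with a methyl group and one hydrogen, and it is bonded to the ring oxygen O9. C6 is the carbonyl carbon of the ring ester, bonded to O9 and to the methylene carbon C2. Two bonds break: C2-C6 and C5-O9. C6 leaves with O9 and its carbonyl oxygen as carbon dioxide, and O9-C6 rises to a double bond. The other product is an open-chain diene: C2-C1 rises to a double bond, C1-C8 drops to a single bond, and C8-C5 rises to a double bond. C2 is now the methylene end of the diene, and the amide nitrogen sits on C1. The drawing puts C1 and the methyl group on C5 cis across C8-C5, and C5 is no longer a stereocentre.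

Every structure stays as optimised in the gas phase; a solvent model changes the energy alone; every barrier is taken from the reactant at its lowest located minimum; all barriers rest on electronic energies from B3LYP-D3(BJ)/def2-SVP. This step's barrier stands at 36.3 kcal/mol in the gas phase and at 32.6 kcal/mol in a conductor-like polarizable continuum model of acetonitrile: the change of medium shifts the barrier by -3.7 kcal/mol. Among the steps counted for the class, 493 in all, the shifts centre on a median of -2.4 kcal/mol, with eight of ten inside -4.2 kcal/mol to -0.8 kcal/mol; this step is one of the counted; it lies within that span. For a further step that belongs to this class, take 2.4 kcal/mol off the value in the gas phase, and the result estimates that step's barrier in the conductor-like model of acetonitrile; the margin on that is 1.8 kcal/mol, the span's greatest distance from the median; the margin is as wide as the shift scatters in the class and says nothing of a model's accuracy; with 1.8 kcal/mol of margin on 2.4 kcal/mol, eight cases of ten share the sign of the shift, while its size runs from -4.2 kcal/mol to -0.8 kcal/mol. This step's barrier by the rule is 36.3 kcal/mol less 2.4 kcal/mol, which is 33.9 kcal/mol; in the conductor-like model of acetonitrile the calculation finds 32.6 kcal/mol; the two lie 1.3 kcal/mol apart, inside the margin; had nothing been taken off, 3.7 kcal/mol would lie between the two.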